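Exam question: follow the step below along its path from the reactant end to the product end, and name what happens to each changing bond.

The step as drawn is `C[CH2:3][C@H:5](CCC#N)[N+:2](C)(C)[O-:6]>>C/[CH:3]=[CH:5]\CCC#N.C[N:2](C)[OH:6]`. In the reactant `C[CH2:3][C@H:5](CCC#N)[N+:2](C)(C)[O-:6]`, C5 carries three groups besides its hydrogen: the nitrogen N2, the carbon C3 and a chain of two methylene groups that ends in the cyano group. N2 bears two methyl groups and the oxygen O6, with a formal positive charge on N2 and a formal negative charge on O6. Next to C5 stands C3, which bears a methyl group and two hydrogens, one of them H3.

As drawn, from left to right, this step is a Cope elimination.

Reading the two sides against each other, H3-O6 forms, H3-C3 breaks and C5-N2 breaks. C3-C5 rises to a double bond in `C/[CH:3]=[CH:5]\CCC#N`, which keeps the methyl group on C3 and the chain with the cyano group on C5. In `C[N:2](C)[OH:6]`, N2 keeps its two methyl groups and O6 carries the former H3. As drawn, H3 moves from carbon to oxygen, and N2 leaves C5 with O6 still attached.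

For this answer, unless something else is named, barriers are counted from the minimum at the reactant end of the path and given in electronic energy, in the gas phase, at B3LYP-D3(BJ)/def2-SVP. For the bonds, by bond order is meant the Wiberg bond order in the IAO basis.

Where does the transition state lie? 58% of the stretch of the path in which the bonds change lies before the transition state. Is that place early, central or late? Early or late is judged here by the bond orders: on average the three forming and breaking bonds have come 48% of their way at the transition state (early under 40%, late over 60%), which makes it central; the place on the way, in per cent of the stretch, is a second measure.

Now look at H3, with its bonds to C3 and O6, and at C5-N2: at 58% of the stretch of the path in which the bonds change, the electronic energy at B3LYP-D3(BJ)/def2-SVP in the gas phase is 12.6 kcal/mol above the minimum at the reactant end of the path, with H3-O6 at 1.32 Å (bond order 0.37), H3-C3 at 1.28 Å (0.52), C5-N2 at 2.17 Å (0.38).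

How high is the barrier at this transition state? The calculation gives a barrier that comes to 12.6 kcal/mol in electronic energy above the minimum at the reactant end of the path at B3LYP-D3(BJ)/def2-SVP in the gas phase. Beside it stands a barrier that comes to 22.8 kcal/mol in electronic energy above the minimum at the reactant end of the path at ωB97M-V/def2-TZVP//B3LYP-D3(BJ)/def2-SVP in the gas phase.

How do H3-C3 and H3-O6 compare at the transition state? At the transition state, H3-C3 and H3-O6 are about equally far along. Do these two bonds change together or one after the other? Along the path H3-C3 and H3-O6 change together. Where along the path do they reach the middle of their change? H3-C3 reaches half of its change at 59% of the stretch of the path in which the bonds change, and H3-O6 reaches half of its change at 60% of that stretch. Where along the path does C5-N2 change? C5-N2 reaches half of its change at 54% of that stretch. The path runs in one stage.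

Next, look again at H3 and at C5-N2: at 99% of the stretch of the path in which the bonds change, the electronic energy at B3LYP-D3(BJ)/def2-SVP in the gas phase is 3.6 kcal/mol below the minimum at the reactant end of the path, with H3-O6 at 0.98 Å (bond order 0.80), H3-C3 at 1.95 Å (0.06), C5-N2 at 2.54 Å (0.07).

From the point at 99% of that stretch the energy has 5.7 kcal/mol yet to fall to the minimum at the product end of the path. The step comes out with a reaction energy of -9.3 kcal/mol in electronic energy between the minima at the two ends of the path at B3LYP-D3(BJ)/def2-SVP in the gas phase.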